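`CC(C)CCn1cc(COc2ccccc2[CH:1]=[O:4])nn1.[RuH:3]<-1<-2<-3<-4<-5<-6([N](CC[NH2:6]6)S(=O)(c6ccc(C)cc6)=O)<-[cH]6[cH]1[c]2(C)[cH]5[cH]4[c]63C(C)C`

The aromatic ring with its ether chain, the heteroaromatic ring with its branched alkyl group, the ring ligand on Ru3 and the sulfonyl group stay the same on both sides of this step: `CC(C)CCn1cc(COc2ccccc2[CH:1]=[O:4])nn1.[RuH:3]<-1<-2<-3<-4<-5<-6([N](CC[NH2:6]6)S(=O)(c6ccc(C)cc6)=O)<-[cH]6[cH]1[c]2(C)[cH]5[cH]4[c]63C(C)C>>CC(C)CCn1cc(COc2ccccc2[CH2:1][OH:4])nn1.[Ru:3]<-1<-2<-3<-4<-56([NH:6]CC[N]6S(=O)(c6ccc(cc6)C)=O)<-[cH]6[cH]5[c]4(C)[cH]1[cH]2[c]63C(C)C`

The step is the reduction of a carbonyl group by a ruthenium hydride and the amine bound beside it. Arrows in the drawing mark ligand atoms that lend electrons to the metal, and arrows from neighbouring carbons stand for one side-on hold. OrbMol v2 (a neural network potential) yielded geometries and energies. At the start Ru3 bears cymene and a tosylated ethylenediamine. C1 is the aldehyde carbon, bonded to the aromatic ring, and O4 is its oxygen. H3 is the hydride on Ru3, and H6 sits on N6, the amine nitrogen bonded to Ru3. The other nitrogen of the diamine carries the sulfonyl group and is bonded to Ru3 as well. As drawn, C1-H3 and O4-H6 form while Ru3-H3 and N6-H6 break. In the end structure, C1 and O4 make up a primary alcohol group on the aromatic ring, and N6 keeps one hydrogen and stays on Ru3. The two drawn molecules form a single complex at the start and at the end.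

On which side of the carbonyl group does the aromatic ring sit? Where do H3 and H6 stand at the saddle point? Which of the two hydrogens travels first, and does a single saddle point carry both? What does the step cost in energy, and does it end uphill?

This is one step of the cycle, from a complex treated as formed. In the arrangement computed, the aromatic ring on C1 faces the ring ligand of Ru3. No bond lengths are given for the start and the end, as too few were checked. C1-H3 is 1.18 Å in the transition state, and Ru3-H3 comes to 2.01 Å in the transition structure. At the transition state N6-H6 is 1.16 Å, and O4-H6 measures 1.36 Å at the saddle. O4-C1 is 1.34 Å at the saddle, and at the transition state Ru3-N6 is 2.08 Å. The angle Ru3-H3-C1 is 153° in the transition state, and the angle N6-H6-O4 is 169° at the saddle. At the saddle point the hydride lies nearer to carbon than to the metal but still bridges both, and the proton is on the move. A stop on the way, at an ion pair in which only the hydride has moved, is not ruled out by this method, and it would mean a second saddle point.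

OrbMol v2 was fitted to ωB97M-V/def2-TZVPD; a small network taught at that level on like steps corrected the electronic energies. Electronic energies hold no zero-point energy, and a hydrogen moves in this step. The measure is gas-phase electronic energy, from the first minimum. The path crosses a saddle point 11.4 kcal/mol above the start. The barrier starts from a single conformer and arrangement of the partners, and a lower one is not ruled out. The end lies 1.7 kcal/mol above the start. The second minimum then has a return barrier of 9.7 kcal/mol.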